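`C[C:5]1=[N+:6]([O-:3])CCC1.CC(=O)[C:7](C)=[CH2:4]`

How does the new ring in this reaction get built, and where along the way does the energy peak?

Good question. Let us begin with the ring of five atoms in which the bonds change: C5, N6 and O3 from one partner, C4 and C7 from the other. The reaction as drawn is `C[C:5]1=[N+:6]([O-:3])CCC1.CC(=O)[C:7](C)=[CH2:4]>>CC(=O)[C@:7]1(C)[C@:5]2(C)CCC[N:6]2[O:3][CH2:4]1`. As drawn, from left to right, this step is a 1,3-dipolar cycloaddition of a nitrone to an alkene.

Read the left-hand partner, `C[C:5]1=[N+:6]([O-:3])CCC1`, atom by atom. C5 carries a methyl group and is joined to N6 by a double bond. N6 bears a positive formal charge and holds O3, which bears a negative one. C5 and N6 also belong to a ring, with three methylene groups closing the loop between them. The other partner, `[CH2:4]=[C:7](C)C(C)=O`, has a double bond between C7 and C4. C4 is a methylene end, and C7 bears a methyl group and an acetyl group.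

Now compare the right-hand side. Two bonds form, C5-C7 and O3-C4. C5-N6 drops to a single bond, and C7-C4 drops to a single bond. O3 stays joined to N6, and C5 and C7 become neighbouring ring carbons, each still bearing its methyl group. The new ring shares C5-N6 with the old one. The transition state in the calculation is endo, with the acetyl group as the reference group, and s-cis.

Two conventions before we follow the path. Unless something else is named, barriers are counted from the complex of the two partners and given in electronic energy, in the gas phase, at B3LYP-D3(BJ)/def2-SVP. Also, by bond order is meant the Wiberg bond order in the IAO basis, by charge the IAO charge.

Keep your eye on two pairs of atoms, O3 with C4 and C5 with C7. 3% of the way along the stretch of the path in which the bonds change, the electronic energy at B3LYP-D3(BJ)/def2-SVP in the gas phase lies 3.4 kcal/mol above the complex of the two partners; C5-C7 measures 2.96 Å (bond order 0.04), O3-C4 measures 2.35 Å (0.12).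

Where does the transition state lie? The transition state comes at 49% of the stretch of the path in which the bonds change.

How high does it stand? The calculation gives a 14.5 kcal/mol barrier in electronic energy above the complex of the two partners at B3LYP-D3(BJ)/def2-SVP in the gas phase. Right beside it stands a 15.3 kcal/mol barrier in electronic energy above the complex of the two partners at ωB97M-V/def2-TZVP//B3LYP-D3(BJ)/def2-SVP in the gas phase.

Which of the two new bonds has come further at that saddle point? O3-C4 is further along than C5-C7 at the transition state.

And how far have the two forming bonds come there? At the transition state the two forming bonds stand, on average, at 46% of their change in bond order; under 40% counts as early and over 60% as late, so it is central; the per cent of the stretch measures something else, the place on the way.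

Do the two new bonds change together or one after the other? Along the path O3-C4 changes before C5-C7. O3-C4 is half changed at 40% of the stretch of the path in which the bonds change, and C5-C7 is half changed at 68% of that stretch. Along the path the bonds change in one stage.

Now take C5-C7 and O3-C4 once more. 97% of the way along the stretch of the path in which the bonds change, the electronic energy at B3LYP-D3(BJ)/def2-SVP in the gas phase lies 0.1 kcal/mol above the complex of the two partners; C5-C7 measures 1.78 Å (bond order 0.80), O3-C4 measures 1.45 Å (0.93). The point at 97% of that stretch is not the path's end: its energy stands 5.6 kcal/mol above the minimum at the product end of the path. The step as a whole has a reaction energy that comes to -5.5 kcal/mol in electronic energy between the minima at the two ends of the path at B3LYP-D3(BJ)/def2-SVP in the gas phase. On the same geometries the more reliable ωB97M-V/def2-TZVP gives this step a reaction energy of -14.5 kcal/mol.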